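`CC(C)(C)[CH2:2]/[CH:8]=[CH:10]\[CH:1]=[CH:11]/[CH:7]=[CH2:6]>>CC(C)(C)/[CH:2]=[CH:8]/[CH:10]=[CH:1]\[CH:11]=[CH:7]/[CH3:6]`

`N#Cc1ccc([CH2:2]/[CH:8]=[CH:10]\[CH:1]=[CH:11]/[CH:7]=[CH2:6])cc1>>N#Cc1ccc(/[CH:2]=[CH:8]/[CH:10]=[CH:1]\[CH:11]=[CH:7]/[CH3:6])cc1`

The two reactions shown share their class: either one, taken from left to right as drawn, is a [1,7]-sigmatropic hydrogen shift.

The tert-butyl member and the 4-cyanophenyl member have the same open chain of seven carbons, running C2, C8, C10, C1, C11, C7, C6, and the same bond changes along it. Each side of each reaction holds one molecule, an open-chain triene. On the left-hand side, C2 is a saturated carbon that carries the group and two hydrogens, one of them H2, and C6 is a methylene end. On the right-hand side, C2 is a double-bonded carbon that carries the group and one hydrogen, and C6 is a methyl end that carries the former H2. The H2-C6 bond forms and the H2-C2 bond breaks. C2-C8 rises to a double bond, C10-C1 rises to a double bond, and C11-C7 rises to a double bond. C8-C10 drops to a single bond, C1-C11 drops to a single bond, and C7-C6 drops to a single bond.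

The one group that is changed sits on C2 on both sides, directly on an atom whose bonds change, at the end of the chain opposite C6. In the tert-butyl member, C2 is bonded to a quaternary carbon bearing three methyl groups. In the 4-cyanophenyl member, C2 is bonded to a carbon of a benzene ring, and the cyano group stands para to that carbon.

Only the level changes; the reaction energies stay electronic and in the gas phase; right-hand side less left-hand side, taken between the reactant and the product, each at its lowest located minimum: that is either member's reaction energy; reactants and products keep the structures optimised at B3LYP-D3(BJ)/def2-SVP, at whichever level their energy is computed; lower means further towards the negative; at 1.0 kcal/mol or less apart, two reaction energies are too close to call.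

The tert-butyl member's reaction energy at B3LYP/def2-SVP amounts to -4.1 kcal/mol, the 4-cyanophenyl member's to -9.0 kcal/mol, so that the 4-cyanophenyl member lies 4.9 kcal/mol lower.

For the reaction energy at B3LYP-D3(BJ)/def2-SVP the calculation returns -2.5 kcal/mol for the tert-butyl member and -8.0 kcal/mol for the 4-cyanophenyl member; the difference comes to 5.5 kcal/mol, and the lower value belongs to the 4-cyanophenyl member.

On paper, the 4-cyanophenyl member's reaction forwards and the tert-butyl member's backwards add up to an exchange, whose energy is the 4-cyanophenyl member's reaction energy less the tert-butyl member's.

The tert-butyl member's reaction energy shifts by +1.6 kcal/mol between B3LYP/def2-SVP and B3LYP-D3(BJ)/def2-SVP; the 4-cyanophenyl member's shifts by +1.0 kcal/mol; that takes the difference from -4.9 kcal/mol to -5.5 kcal/mol: a change of 0.6 kcal/mol.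

In this class, where 164 pairs of 66 reactions are counted, by size, reaction energies shift by 1.1 kcal/mol in the median and differences change by 0.3 kcal/mol; eight in ten differences change by no more than 0.7 kcal/mol; a lower member can be named at B3LYP/def2-SVP in 92 pairs: at B3LYP-D3(BJ)/def2-SVP the same member is lower in 82, the other in none, and the call is too close in 10; this pair is part of that count.

In the case of one more pair from this class, no correction is applied: the difference at B3LYP/def2-SVP is taken over at B3LYP-D3(BJ)/def2-SVP, and eight times out of ten that misses by 0.7 kcal/mol or less; of the 92 ranked pairs the ranking survives in 82; single reaction energies are shifted at least twice as much, 1.1 kcal/mol against 0.3 kcal/mol in the median; agreement between the two settings is counted; the accuracy of either level is a separate matter.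

Held against that rule, this pair's difference changes by 0.6 kcal/mol, within the rule's 0.7 kcal/mol; the ranking is the same both times: the 4-cyanophenyl member lies lower at B3LYP/def2-SVP and at B3LYP-D3(BJ)/def2-SVP.

How often such an estimate holds was counted on some computed cases of the class; for further cases it may hold less often.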